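You have two molecules on the left of this reaction, and the groups on or next to their reacting atoms can be read straight off the drawing: `N#CC[C:1](=[O:7])[CH:5]=[C:9]=[O:8].CS(=O)(=O)/[N:4]=[CH:10]/C>>CS(=O)(=O)[N:4]1[C:9](=[O:8])[CH:5]=[C:1](CC#N)[O:7][C@H:10]1C`.

As drawn, from left to right, this step is a [4+2] cycloaddition of an alpha-oxoketene with an imine to a 2,3-dihydro-1,3-oxazin-4-one.

What sits on the oxoketene? Its ketone carbon C1 carries a cyanomethyl group. Next to it stands C5, a carbon with one hydrogen, and beyond that comes the ketene carbon C9 with its oxygen O8. And the imine? Its nitrogen N4 carries a methylsulfonyl group, and its carbon C10 carries a methyl group and one hydrogen.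

The right side is a single molecule: `C[C@@H]1OC(CC#N)=CC(=O)N1S(C)(=O)=O`. It holds one six-membered ring, made of one nitrogen, one oxygen and four carbons.

Which bonds are new? Two bonds form: O7-C10 joins the ketone oxygen to the imine carbon, and C9-N4 joins the ketene carbon to the imine nitrogen. No atom leaves either molecule, and no bond breaks as drawn. What happens to the double bonds of the left side? O7-C1 drops to a single bond, C5-C9 drops to a single bond, and C10-N4 drops to a single bond. C1-C5 rises to a double bond.

What do the reacting atoms look like on the right? O7 is now the ring oxygen, bonded to C1 and C10. C9 is the carbonyl carbon of an amide link to N4. C10 is a stereocentre, drawn with one definite configuration, and it is bonded to both O7 and N4.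

A reaction energy here is the product side's energy less the reactant side's, taken between the separate, relaxed molecules of the two sides; the geometries, the harmonic frequencies and the energies all come from one level, B3LYP-D3(BJ)/def2-SVP in the gas phase; the class is one in which two molecules become one; free energies are for ideal gases at 298.15 K, each species at 1 atm.

This step's reaction energy is -37.2 kcal/mol in electronic energy and -17.2 kcal/mol in free energy: a correction of +20.0 kcal/mol.

The entropy term alone comes to +16.1 kcal/mol: the product is one molecule where two moved and turned freely, and that motion is now vibration; the rest of the correction, +3.9 kcal/mol, is zero-point energy and thermal enthalpy.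

For the 22,021 computed steps of whatever class in which two molecules become one, the largest with 28 non-hydrogen atoms, around a median of +18.1 kcal/mol, four in five of the corrections lie from +16.1 kcal/mol to +19.7 kcal/mol; a step of an unknown class can go by this: add 18.1 kcal/mol to its electronic reaction energy, give or take 2.0 kcal/mol. That margin comes from the classes counted, most of them cycloadditions, and does not hold for every class: many steps that join two molecules add only about 15 kcal/mol.

For the 40 steps counted in this class alone the correction has a median of +20.2 kcal/mol and spans +19.5 kcal/mol to +21.1 kcal/mol in four cases of five; the step told here stands inside that range.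

Knowing the class sharpens the estimate: add 20.2 kcal/mol to the electronic reaction energy of a further step to reach the one in free energy, margin 0.9 kcal/mol (how far that range reaches from its median); it is the correction's spread that the margin measures: how accurate the reaction energy is at this level is another matter.

On this step the coarser rule gives -19.1 kcal/mol against -17.2 kcal/mol computed: 1.9 kcal/mol apart, inside the coarser rule's margin of 2.0 kcal/mol.

The class's rule on this step: -37.2 kcal/mol plus 20.2 kcal/mol gives -17.0 kcal/mol, 0.2 kcal/mol from the computed -17.2 kcal/mol, inside the class's margin of 0.9 kcal/mol; the nearer estimate is the class's.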